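`COC[C:7]([C-:9](C(F)(F)F)[N+:2](C)=[CH2:8])=[O:3]>>COC[C:7]1=[C:9](C(F)(F)F)[N:2](C)[CH2:8][O:3]1`

`CCC[C:7]([C-:9](C(F)(F)F)[N+:2](C)=[CH2:8])=[O:3]>>CCC[C:7]1=[C:9](C(F)(F)F)[N:2](C)[CH2:8][O:3]1`

The two reactions shown share their class: either one, taken from left to right as drawn, is a ring closure of an acyl azomethine ylide to a 4-oxazoline.

The single change between the two structures is the group on C7: the methoxymethyl member carries a methylene, an oxygen and a methyl there, and the propyl member carries a chain of three carbons, with a methylene in the place of that oxygen. On the left-hand side of each reaction stands one open-chain molecule. C7 is a carbonyl carbon, double-bonded to O3 and bonded to C9. C9 bears a formal negative charge and N2 a formal positive charge, and N2 is double-bonded to the methylene carbon C8. On the right-hand side stands one neutral molecule with a five-membered ring made up of O3, C7, C9, N2 and C8. The new bond in both reactions is C8-O3, and it closes the ring. No link between two atoms is gone. C7-O3 drops to a single bond, N2-C8 drops to a single bond, and C9-C7 rises to a double bond. The changed group is bonded directly to C7 on both sides, so it sits on an atom whose bonds change: on the carbonyl carbon at the left, and on the ring carbon between O3 and C9 at the right, outside the ring. The oxygen of the methoxymethyl group stands two bonds from C7.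

The structures of reactants and products were optimised once, at B3LYP-D3(BJ)/def2-SVP, and both levels use them; lower means further towards the negative; at 1.0 kcal/mol or less apart, two reaction energies are too close to call; what is compared throughout is the electronic reaction energy in the gas phase; both reaction energies are defined alike: the difference between the reactant and the product, each at its lowest located minimum, with the left-hand side subtracted.

At B3LYP-D3(BJ)/def2-SVP, -9.4 kcal/mol is computed as the reaction energy of the methoxymethyl member, -11.6 kcal/mol as that of the propyl member; the propyl member's reaction energy is the lower of the two, by 2.2 kcal/mol.

At ωB97M-V/def2-TZVP the reaction energy of the methoxymethyl member is -15.4 kcal/mol and that of the propyl member -17.5 kcal/mol, so that the propyl member lies 2.1 kcal/mol lower.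

The difference, the propyl member's reaction energy less the methoxymethyl member's, is itself a reaction energy: that of a formal exchange, the propyl member's reaction run forwards and the methoxymethyl member's run backwards.

Between B3LYP-D3(BJ)/def2-SVP and ωB97M-V/def2-TZVP the shifts in reaction energy are -6.0 kcal/mol for the methoxymethyl member, -5.9 kcal/mol for the propyl member; the difference was -2.2 kcal/mol and becomes -2.1 kcal/mol: a change of 0.1 kcal/mol.

In this class, where 30 pairs of 33 reactions are counted, a pair's difference changes by a median of 0.7 kcal/mol, against 6.4 kcal/mol for a reaction energy alone, both as sizes; in eight pairs out of ten the change is 1.1 kcal/mol or less; 23 pairs can be ranked at B3LYP-D3(BJ)/def2-SVP, and at ωB97M-V/def2-TZVP the ranking is unchanged in 17, reversed in none and lost, as too close, in 6; the pairs counted for the class include this pair.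

For a pair of the class that was not counted, the difference at B3LYP-D3(BJ)/def2-SVP serves as the estimate at ωB97M-V/def2-TZVP, to within 1.1 kcal/mol eight times out of ten; of the 23 ranked pairs the ranking survives in 17; a difference changes by 0.7 kcal/mol in the median, a reaction energy on its own shifts by 6.4 kcal/mol: at least twice as much; what is measured is the change of level, not the error of either level.

In this pair the difference changes by 0.1 kcal/mol, within the rule's 1.1 kcal/mol; the propyl member stays the lower member, at B3LYP-D3(BJ)/def2-SVP and at ωB97M-V/def2-TZVP.

How often such an estimate holds was counted on some computed cases of the class; for further cases it may hold less often.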